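Start with what sits where in `CC(C)/[CH:4]=[S+:6]/[O-:1].C[C:7](C)=[CH:2]CC#N>>CC(C)[C@@H:4]1[S:6][O:1][C@@H:2](CC#N)[C:7]1(C)C`. C4 carries an isopropyl group and one hydrogen and is double-bonded to S6, and S6 carries O1. In the alkene, C7 carries two methyl groups, while C2 carries a cyanomethyl group and one hydrogen. Two new bonds, C4-C7 and O1-C2, close a ring of five atoms: C4, S6, O1, C2 and C7. The new C4-C7 bond joins the carbon with the isopropyl group to the carbon with the two methyl groups, and O1 ends up on the carbon with the cyanomethyl group. C4-S6 drops to a single bond, and so does C7-C2.

As drawn, from left to right, this step is a 1,3-dipolar cycloaddition of a sulfine (a thiocarbonyl oxide) to an alkene.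

The saddle point and the minima on both sides were optimised at B3LYP-D3(BJ)/def2-SVP. At the saddle point the reacting atoms form a ring of five atoms, and this transition state is exo. Every other level in these notes is a single point on those optimised structures.

Open questions for later me: how high is the barrier, and how far does that number differ from level to level? Which way does each level shift it, and by how much? How far does the reaction energy differ across the same levels?

Convention for these notes: unless something else is named, an energy here is an electronic energy at B3LYP-D3(BJ)/def2-SVP in the gas phase, and a barrier is counted from the separated molecules.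

Shifts before barriers, with the geometry's own level as the reference. First, a change of basis set alone: set against B3LYP-D3(BJ)/def2-SVP, B3LYP-D3(BJ)/6-31G(d)//B3LYP-D3(BJ)/def2-SVP raises the barrier, counted from the separated molecules, by 1.1 kcal/mol, both in electronic energy in the gas phase. A second change of basis set alone: set against B3LYP-D3(BJ)/def2-SVP, B3LYP-D3(BJ)/def2-TZVP//B3LYP-D3(BJ)/def2-SVP raises the barrier, counted from the separated molecules, by 10.6 kcal/mol, both in electronic energy in the gas phase. Now a different functional and a different basis set at once: set against B3LYP-D3(BJ)/def2-SVP, M06-2X/6-311+G(d,p)//B3LYP-D3(BJ)/def2-SVP raises the barrier, counted from the separated molecules, by 4.8 kcal/mol, both in electronic energy in the gas phase. Next on my list: set against B3LYP-D3(BJ)/def2-SVP, PBE0-D3(BJ)/def2-TZVP//B3LYP-D3(BJ)/def2-SVP raises the barrier, counted from the separated molecules, by 9.8 kcal/mol, both in electronic energy in the gas phase. And the last single point: set against B3LYP-D3(BJ)/def2-SVP, ωB97M-V/def2-TZVP//B3LYP-D3(BJ)/def2-SVP raises the barrier, counted from the separated molecules, by 12.3 kcal/mol, both in electronic energy in the gas phase.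

Now the barriers themselves, in the same order, with the geometry's own level at the head: on the geometries optimised at B3LYP-D3(BJ)/def2-SVP, the saddle point's and those of the minima on both sides, the barrier in electronic energy above the separated molecules in the gas phase comes to 7.9 kcal/mol at B3LYP-D3(BJ)/def2-SVP, 9.0 kcal/mol at B3LYP-D3(BJ)/6-31G(d), 18.4 kcal/mol at B3LYP-D3(BJ)/def2-TZVP, 12.7 kcal/mol at M06-2X/6-311+G(d,p), 17.7 kcal/mol at PBE0-D3(BJ)/def2-TZVP and 20.2 kcal/mol at ωB97M-V/def2-TZVP.

The reaction energies get their own paragraph and keep that order. For the step from the two reactants to the ring, the calculation has a reaction energy in electronic energy between the separate, relaxed molecules of the two sides at B3LYP-D3(BJ)/def2-SVP in the gas phase that comes to -41.5 kcal/mol. The first single point gives a reaction energy in electronic energy between the separate, relaxed molecules of the two sides at B3LYP-D3(BJ)/6-31G(d)//B3LYP-D3(BJ)/def2-SVP in the gas phase that comes to -39.5 kcal/mol. The second gives a reaction energy in electronic energy between the separate, relaxed molecules of the two sides at B3LYP-D3(BJ)/def2-TZVP//B3LYP-D3(BJ)/def2-SVP in the gas phase that comes to -22.5 kcal/mol. Third on the list comes a reaction energy in electronic energy between the separate, relaxed molecules of the two sides at M06-2X/6-311+G(d,p)//B3LYP-D3(BJ)/def2-SVP in the gas phase that comes to -45.6 kcal/mol. Fourth comes a reaction energy in electronic energy between the separate, relaxed molecules of the two sides at PBE0-D3(BJ)/def2-TZVP//B3LYP-D3(BJ)/def2-SVP in the gas phase that comes to -31.0 kcal/mol. The last single point gives a reaction energy in electronic energy between the separate, relaxed molecules of the two sides at ωB97M-V/def2-TZVP//B3LYP-D3(BJ)/def2-SVP in the gas phase that comes to -33.6 kcal/mol.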